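`Br[C:5]([CH:6]=[CH2:4])=[CH2:7].COC[C:3](C)=[S:2]>>COC[C@:3]1(C)[CH2:7][C:5](Br)=[CH:6][CH2:4][S:2]1`

`Br[C:5]([CH:6]=[CH2:4])=[CH2:7].C[C:3](C1CC1)=[S:2]>>C[C@@:3]1(C2CC2)[CH2:7][C:5](Br)=[CH:6][CH2:4][S:2]1`

The two reactions drawn here belong to one class: read from left to right, each is a hetero-Diels-Alder reaction of a diene with a thiocarbonyl compound.

The single change between the two structures lies on the thiocarbonyl carbon C3: the methoxymethyl member carries a methoxymethyl group there, and the cyclopropyl member carries a cyclopropyl ring, joined through one of its ring carbons. The rest of the drawing is common to both. In each thioketone, C3 also bears a methyl group and is double-bonded to the sulfur atom S2. The diene is a butadiene with C7 and C4 as its terminal carbons and C5 and C6 as its inner carbons, and a bromine atom sits on C5. Two bonds form in each reaction: C7-C3 joins one diene terminus to the thiocarbonyl carbon, and C4-S2 joins the other terminus to sulfur. No bond breaks as drawn. C3-S2 drops to a single bond, as do C7-C5 and C6-C4, and C5-C6 rises to a double bond. The varied group stands directly on C3, an atom that gains a bond. Each product is a ring of six atoms, S2, C3, C7, C5, C6 and C4, with bromine on C5, and with C3 as a quaternary stereocentre holding the methyl group and the varied group.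

One set of geometries, from B3LYP-D3(BJ)/def2-SVP, serves both levels; all barriers here are electronic energies in the gas phase; at 1.0 kcal/mol or less a gap counts as too close to call; a barrier means, for both members, the height above the separated molecules. Each member's transition state is the exo one; the endo paths are not compared here.

The methoxymethyl member's barrier stands at 4.1 kcal/mol and the cyclopropyl member's at 8.0 kcal/mol at B3LYP-D3(BJ)/def2-SVP: the methoxymethyl member has the lower barrier, by 3.9 kcal/mol.

At B3LYP-D3(BJ)/def2-TZVP the calculation gives 8.0 kcal/mol for the methoxymethyl member and 11.7 kcal/mol for the cyclopropyl member: the methoxymethyl member has the lower barrier, by 3.7 kcal/mol.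

Set against B3LYP-D3(BJ)/def2-SVP, B3LYP-D3(BJ)/def2-TZVP moves the methoxymethyl member's barrier by +3.9 kcal/mol and the cyclopropyl member's by +3.7 kcal/mol: the gap (the cyclopropyl member's barrier less the methoxymethyl member's) goes from +3.9 kcal/mol to +3.7 kcal/mol and so moves by 0.2 kcal/mol.

Over 80 counted pairs, made of 107 reactions of this class, a single barrier moves by a median of 3.5 kcal/mol, the gap of a pair by a median of 0.2 kcal/mol, signs left aside; eight of ten gaps stay within 0.5 kcal/mol; the order that is called at B3LYP-D3(BJ)/def2-SVP, in 57 pairs, stands at B3LYP-D3(BJ)/def2-TZVP in 56, is turned round in none and is too close to call in 1; this pair is among those counted.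

If a further pair of this class is in question, the gap at B3LYP-D3(BJ)/def2-SVP stands for the gap at B3LYP-D3(BJ)/def2-TZVP, give or take 0.5 kcal/mol in eight cases of ten; against a gap's 0.2 kcal/mol, a barrier's own median move is 3.5 kcal/mol: twice as much or more; these numbers are on the change of level alone, not on how true either level is.

Worked on this pair: a move of 0.2 kcal/mol, within the allowance of 0.5 kcal/mol; the order of the two holds, with the methoxymethyl member the lower at B3LYP-D3(BJ)/def2-SVP as at B3LYP-D3(BJ)/def2-TZVP.

How often such an estimate holds was counted on some computed cases of the class; for further cases it may hold less often.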